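`C=C[N:5]=[N+:6]=[N-:7].C[C:9](CO)=[CH2:4]`

At the reactant end of the path the two partners stand as drawn, every bond in its starting state. One partner is an azide: a chain of three nitrogen atoms, N5, N6 and N7, with a vinyl group on N5, a formal positive charge on N6 and a formal negative charge on N7. The other is an alkene with a double bond between C4 and C9: C4 is a terminal methylene carbon, and C9 carries a methyl group and a hydroxymethyl group. The reaction as drawn is `C=C[N:5]=[N+:6]=[N-:7].C[C:9](CO)=[CH2:4]>>C=C[N:5]1[N:6]=[N:7][C@@:9](C)(CO)[CH2:4]1`. The step drawn here, read from left to right, is a 1,3-dipolar cycloaddition of an azide to an alkene.

Two bonds form in it, N5-C4 and N7-C9. N5 binds the methylene carbon C4, and the terminal nitrogen N7 binds C9. These two new bonds close a ring of five atoms: N5, N6, N7, C9 and C4. In the drawn product C4-C9 is a single bond and N5-N6 is a single bond, while N6 and N7 carry no formal charge. N5 keeps the vinyl group. C9 now holds four different groups: N7, C4, the methyl group and the hydroxymethyl group. It is a stereocentre in the drawing.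

The path between these structures is followed through the atoms N5, C4, N7 and C9. Here the level is B3LYP-D3(BJ)/def2-SVP in the gas phase, energies are told in electronic energy and a barrier is measured from the complex of the two partners, save where something else is named. Bond orders are Wiberg bond orders in the IAO basis. The path runs in one stage.

Where does the transition state lie? The transition state lies at 43% of the stretch of the path in which the bonds change. The atoms to look at there are N5 with C4 and N7 with C9: once 43% of the stretch of the path in which the bonds change lies behind, the electronic energy at B3LYP-D3(BJ)/def2-SVP in the gas phase has come to 19.3 kcal/mol above the complex of the two partners; N5-C4 measures 2.17 Å (bond order 0.31), N7-C9 measures 2.18 Å (0.33). How high is the barrier? The calculation gives a barrier that comes to 19.3 kcal/mol above the complex of the two partners, in electronic energy at B3LYP-D3(BJ)/def2-SVP in the gas phase. Beside it stands a barrier that comes to 24.9 kcal/mol above the complex of the two partners, in electronic energy at ωB97M-V/def2-TZVP//B3LYP-D3(BJ)/def2-SVP in the gas phase. How far have the bond changes come at the transition state? Judged by how far the bond changes have come at the transition state, 33% on average (under 40% early, over 60% late), the transition state is early; the per cent of the stretch says where it lies on the way, which is another measure.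

Then the same pairs, N5 with C4 and N7 with C9, are the ones to look at: once 98% of the stretch of the path in which the bonds change lies behind, the electronic energy at B3LYP-D3(BJ)/def2-SVP in the gas phase has come to 13.4 kcal/mol below the complex of the two partners; N5-C4 measures 1.60 Å (bond order 0.90), N7-C9 measures 1.58 Å (0.90). At 98% of that stretch the path is not yet at its end: the energy there lies 10.3 kcal/mol above the minimum at the product end of the path. The step carries a -23.7 kcal/mol reaction energy between the minima at the two ends of the path, in electronic energy at B3LYP-D3(BJ)/def2-SVP in the gas phase.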